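`N#CC/[N:4]=[CH:6]/[C:9]1=[C:7]([CH3:1])CCCC1`

What happens to this hydrogen transfer when the cyanomethyl group on N4 is replaced by a 3-furyl group?

Good question, and the drawing is the place to start. The cyanomethyl member reacts like this: `N#CC/[N:4]=[CH:6]/[C:9]1=[C:7]([CH3:1])CCCC1>>N#CC[NH:4]/[CH:6]=[C:9]1/CCCC[C:7]1=[CH2:1]`. The 3-furyl member undergoes the same change, starting from `[CH3:1][C:7]1=[C:9](/[CH:6]=[N:4]/c2ccoc2)CCCC1`. In both reactants, N4 is double-bonded to C6, C6 is joined to C9, C9 is double-bonded to C7, and C7 carries the methyl carbon C1. H1 moves from C1 to N4: the bond H1-N4 forms and H1-C1 breaks. Along the chain, C1-C7 rises to a double bond, and so does C9-C6, while C7-C9 and C6-N4 each drop to a single bond.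

The group that varies sits directly on N4, an atom that gains a bond. The cyanomethyl group reaches N4 through a methylene carbon, the 3-furyl group through a ring carbon. Two things are open. What does this change do to the barrier? And what do the two transition states look like at the bonds to H1?

Take the energy now. Here the level is ωB97M-V/def2-TZVP//B3LYP-D3(BJ)/def2-SVP in the gas phase, energies are told in electronic energy and a barrier is measured from the reactant at its lowest located minimum, save where something else is named. For the barrier, from the 3-furyl member to the cyanomethyl member the barrier in electronic energy above the reactant at its lowest located minimum at ωB97M-V/def2-TZVP//B3LYP-D3(BJ)/def2-SVP in the gas phase goes up by 3.1 kcal/mol, from 31.3 kcal/mol to 34.4 kcal/mol.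

Now for the transition states, one bond at a time. By bond order is meant the Wiberg bond order in the IAO basis, at B3LYP-D3(BJ)/def2-SVP. The group stands on N4. The bond to ask about is H1-N4: how far has it come in each member? Then comes H1-C1, on the other side of the moving hydrogen: how far has that one come? And how evenly do the two change? Here, the two members are about the same in the mean share of their change in bond order that the two forming and breaking bonds have made, the share of its change in bond order that H1-N4 has made, the share of its change in bond order that H1-C1 has made and the synchronicity, all at the transition state. Looking inside one member, at the transition state of the 3-furyl member, H1-C1 and H1-N4 are about equally far along. As for where the saddle point lies on the path, the transition state is central in both members.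

Where does each step end? The 3-furyl product is `C=C1CCCC/C1=C/Nc1ccoc1`. For the two reactions, the reaction energy in electronic energy between the reactant and the product, each at its lowest located minimum at ωB97M-V/def2-TZVP//B3LYP-D3(BJ)/def2-SVP in the gas phase for the 3-furyl member, 4.0 kcal/mol, and that for the cyanomethyl member, 4.0 kcal/mol, are about the same.

To see how the effect hangs on the level, note that the barrier in electronic energy above the reactant at its lowest located minimum at B3LYP-D3(BJ)/def2-SVP in the gas phase for the 3-furyl member, 27.7 kcal/mol, is lower than that for the cyanomethyl member, 29.9 kcal/mol.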